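`CC(=O)/[CH:9]=[N+:3](/C)[O-:8].O=[N+]([O-])[CH:5]=[CH2:6]>>CC(=O)[C@@H:9]1[N:3](C)[O:8][C@H:5]([N+](=O)[O-])[CH2:6]1`

`CC(=O)/[CH:9]=[N+:3](/C)[O-:8].N#CC[CH:5]=[CH2:6]>>CC(=O)[C@@H:9]1[N:3](C)[O:8][C@H:5](CC#N)[CH2:6]1`

Read from left to right, both reactions drawn here are of one class: each is a 1,3-dipolar cycloaddition of a nitrone to an alkene.

The single change between the two structures is the group on C5 of the alkene: a nitro group in the nitro member, a cyanomethyl group in the cyanomethyl member. The nitrone is the same molecule in both: C9 carries an acetyl group and a hydrogen and is double-bonded to N3, which carries a methyl group and O8, with a formal positive charge on N3 and a formal negative charge on O8. The alkene of the nitro member is nitroethene, and that of the cyanomethyl member is allyl cyanide; in each, C6 is the methylene end of the double bond. In both members, C9-C6 and O8-C5 form. C9-N3 drops to a single bond, C6-C5 drops to a single bond, and no bond breaks. The varied group sits directly on C5, an atom that gains a bond: the nitrogen of the nitro group is bonded to C5, and in the cyanomethyl group a methylene carbon is bonded to C5, with the cyano group one carbon away. Each product is an isoxazolidine, a ring of five atoms running C9, N3, O8, C5, C6, with the acetyl group on C9, the methyl group on N3 and the varied group on C5.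

Both levels use one set of geometries, optimised at B3LYP-D3(BJ)/def2-SVP; electronic energy and the gas phase apply to every barrier here; the two barriers have the same kind of zero: the separated molecules; no lower barrier is named where the two lie within 1.0 kcal/mol. At B3LYP/def2-SVP, the nitro member has a barrier of 12.4 kcal/mol and the cyanomethyl member one of 16.4 kcal/mol: the two lie 4.0 kcal/mol apart, and the nitro member has the lower barrier. For the nitro member the barrier at B3LYP-D3(BJ)/def2-SVP is 4.0 kcal/mol, for the cyanomethyl member it is 8.1 kcal/mol, a gap of 4.1 kcal/mol with the nitro member as the lower. Going from B3LYP/def2-SVP to B3LYP-D3(BJ)/def2-SVP, the barrier of the nitro member moves by -8.4 kcal/mol, that of the cyanomethyl member by -8.3 kcal/mol; the cyanomethyl member's barrier less the nitro member's makes a gap of +4.0 kcal/mol before the change and of +4.1 kcal/mol after, a move of 0.1 kcal/mol. For the 161 pairs counted in this class, which 208 reactions make up, the same change of level moves a barrier by 8.5 kcal/mol in the median and a pair's gap by 0.6 kcal/mol, sizes without sign; eight of ten gaps move by 1.1 kcal/mol or less; counted over the 95 pairs whose gap is called at B3LYP/def2-SVP: the same order at B3LYP-D3(BJ)/def2-SVP in 84, the other order in none, too close to call in 11; this pair is among those counted. Where a further pair of the class comes in, take the gap at B3LYP/def2-SVP as the estimate of the gap at B3LYP-D3(BJ)/def2-SVP, usually to within 1.1 kcal/mol; a barrier by itself moves by 8.5 kcal/mol in the median, at least twice as far as a gap (0.6 kcal/mol); what is counted is what the change of level does to a pair's gap, not the error of either level. The gap of this pair moves by 0.1 kcal/mol, which lies within the 1.1 kcal/mol that covers eight cases of ten; the order of the two holds, with the nitro member the lower at B3LYP/def2-SVP as at B3LYP-D3(BJ)/def2-SVP.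

How often such an estimate holds was counted on some computed cases of the class; for further cases it may hold less often.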